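`Cl[C:7]1=[CH:8][CH:4]=[CH:9]C1.N#C[C:5]#[CH:1]>>N#C[C:5]1=[CH:1][C@@H:9]2C[C@@:7]1(Cl)[CH:8]=[CH:4]2`

`C[C:7]1=[CH:8][CH:4]=[CH:9]C1.N#C[C:5]#[CH:1]>>C[C@:7]12C[C@H:9]([CH:4]=[CH:8]1)[CH:1]=[C:5]2C#N`

Taken from left to right as drawn, each of the two reactions is a Diels-Alder reaction with an alkyne as the dienophile.

Both the chloro member and the methyl member start from the same alkyne, with a triple bond C5-C1, a cyano group on C5 and a hydrogen on C1. In both, this alkyne meets a five-membered carbon ring that holds the double bonds C7-C8 and C4-C9, with a methylene carbon between C9 and C7. These two separate molecules stand on the left-hand side of each reaction. On the right-hand side stands one bridged bicyclic molecule: a six-membered ring runs through C7, C8, C4, C9, C1 and C5, and the methylene carbon spans C7 and C9. Two bonds form, C7-C5 and C9-C1. No connection between two atoms is gone. C7-C8 and C4-C9 each drop to a single bond, C8-C4 rises to a double bond, and C5-C1 drops to a double bond. The one group that is changed stands on C7: a chloro group in the chloro member, a methyl group in the methyl member. On the left-hand side, C7 is a doubly bonded ring carbon. On the right-hand side, it is a bridgehead carrying the group and the new bond to C5. On each side, then, the group sits directly on an atom whose bonds change.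

Which member has the lower, that is the more negative, reaction energy is said only for differences above 1.0 kcal/mol; gas phase and electronic energy are common to the four reaction energies; for both members the reaction energy is taken between the separate, relaxed molecules of the two sides, right-hand side less left-hand side; structures are not part of the comparison: reactants and products are those optimised at B3LYP-D3(BJ)/def2-SVP for both levels.

For the reaction energy at B3LYP-D3(BJ)/def2-SVP the calculation returns -37.1 kcal/mol for the chloro member and -38.2 kcal/mol for the methyl member, so that the methyl member lies 1.1 kcal/mol lower.

The chloro member's reaction energy at ωB97M-V/def2-TZVP amounts to -39.2 kcal/mol, the methyl member's to -40.6 kcal/mol: a difference of 1.4 kcal/mol, and the methyl member lies lower.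

The difference, the methyl member's reaction energy less the chloro member's, is what a formal exchange would cost or give: the methyl member's reaction forwards together with the chloro member's backwards.

The shifts from B3LYP-D3(BJ)/def2-SVP to ωB97M-V/def2-TZVP are -2.1 kcal/mol (the chloro member) and -2.4 kcal/mol (the methyl member); with its sign, the difference is -1.1 kcal/mol before and -1.4 kcal/mol after the change, 0.3 kcal/mol apart.

In this class, where 112 pairs of 157 reactions are counted, by size, reaction energies shift by 2.5 kcal/mol in the median and differences change by 0.5 kcal/mol; eight in ten differences change by no more than 1.4 kcal/mol; a lower member is named at B3LYP-D3(BJ)/def2-SVP in 92 pairs; at ωB97M-V/def2-TZVP that member stays lower in 81, gives way in none, and the call is too close in 11; the pairs counted for the class include this pair.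

Looking ahead to the next pair of this class, carry the difference at B3LYP-D3(BJ)/def2-SVP over unchanged; eight times out of ten the difference at ωB97M-V/def2-TZVP lies within 1.4 kcal/mol of that; the ranking is kept in 81 of 92 ranked pairs; for a single reaction energy the median shift is 2.5 kcal/mol: at least twice a difference's 0.5 kcal/mol; the 1.4 kcal/mol reflects how the differences scatter, not how accurate either level is.

In this pair the difference changes by 0.3 kcal/mol, within the rule's 1.4 kcal/mol; at B3LYP-D3(BJ)/def2-SVP as at ωB97M-V/def2-TZVP, the lower reaction energy belongs to the methyl member.

How often such an estimate holds was counted on some computed cases of the class; for further cases it may hold less often.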